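Which bonds have to be made and broken in `C[CH:4]=[O:8].C=[CH:9][C:1](C)(N)[OH:3]>>C[C:1](N)=[O:3].C=[CH:9][CH:4](C)[OH:8]`, and what barrier does the calculation give for this step?

C4-C9 and O8-H3 have to form, while C9-C1 and H3-O3 have to break. The bonds that change in this step: a carbon-carbon bond forms, a hydrogen-oxygen bond forms, a carbon-carbon bond breaks, a hydrogen-oxygen bond breaks, a carbon-oxygen single bond becomes a double bond and a carbon-oxygen double bond becomes a single bond; the members of its class, steps that start from two molecules, drawn from a public data set and recomputed here, share this pattern. For the class it counts which bonds change and which of them share an atom, nothing else in the molecules; no member has more than 10 non-hydrogen atoms.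

Take the two molecules in turn. One is ethanal, `C[CH:4]=[O:8]`: its carbonyl carbon C4 bears a methyl group and a hydrogen and is double-bonded to O8. The other, `C=[CH:9][C:1](C)(N)[OH:3]`, is an alcohol with four substituents on C1: a methyl group, an amino group, a hydroxyl group made up of O3 and H3, and a vinyl group joined through C9, which carries a terminal methylene. Neither molecule has a formal charge or a ring as drawn.

Now the changes. The vinyl group leaves C1 and becomes attached to C4 through C9, and H3 leaves O3 and becomes attached to O8, all in the same step. C1-O3 rises to a double bond, and C4-O8 drops to a single bond. At the saddle point the reacting atoms C4, O8, H3, O3, C1 and C9 form a ring of six atoms. The products are acetamide, `C[C:1](N)=[O:3]`, with its new carbonyl group at C1, and a secondary alcohol, `C=[CH:9][CH:4](C)[OH:8]`, with the vinyl group and a new hydroxyl group on C4.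

Geometries from B3LYP-D3(BJ)/def2-SVP; on them electronic energies in the gas phase, barriers from the separated molecules. -6.7 kcal/mol: by so much this step's barrier moves from B3LYP/def2-SVP, 42.6 kcal/mol, to B3LYP-D3(BJ)/def2-SVP, 35.9 kcal/mol. Over 119 steps of the class, computed alike, that change has a median of -6.4 kcal/mol; its middle eight tenths run from -8.1 kcal/mol to -5.0 kcal/mol: this step lies inside that span. A next step of this class computed alike: its barrier at B3LYP/def2-SVP plus the class's median, give or take 1.7 kcal/mol, is what to expect at B3LYP-D3(BJ)/def2-SVP: it held in eight of ten or more of these steps. Left as it stands, this step's 42.6 kcal/mol at B3LYP/def2-SVP lies 6.7 kcal/mol from its barrier at B3LYP-D3(BJ)/def2-SVP; adding the median gives 36.2 kcal/mol and leaves 0.3 kcal/mol: within the allowance. This step belongs to the 119 steps counted.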